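`c1(OC)c[cH:3][c:4](-[c:8]2[cH:11]n[nH:9][c:2]2-[c:6]2[c:5]([O:12]C)cc(OC)c[c:7]2[OH:10])cc1`

How high is the barrier to carrying one ring past the other about the bond C2-C6? The structure in question is this one: `c1(OC)c[cH:3][c:4](-[c:8]2[cH:11]n[nH:9][c:2]2-[c:6]2[c:5]([O:12]C)cc(OC)c[c:7]2[OH:10])cc1`. A pyrazole ring, with its hydrogen on N9, is joined through C2-C6 to a benzene ring that carries a hydroxy group and two methoxy groups, one of them on the carbon opposite C6. A second benzene ring, with a methoxy group of its own, hangs from the pyrazole ring. Both geometries and energies are those of a neural network potential named OrbMol v2. The moving part is C2-C6, and the atoms on either side of it set the terms of the motion. No bond forms or breaks: this is a turn around the bond that joins two aromatic rings, through the plane. Of the four atoms beside the axis, N9 bears a hydrogen, C8 bears an aryl ring, C5 bears a methoxy group and C7 bears a hydroxy group.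

The drawing fixes the connections and leaves the path open. Which atom of the pyrazole ring goes by which atom of the benzene ring? Do the two rings reach a common plane on the way? How near do the groups on the passing atoms come to each other? Does the bond C2-C6 stretch, and does the angle at C2 open? Does the other aryl ring stay still while this happens? Do the two end forms differ in energy?

At the transition state C8 faces C5 and N9 faces C7. The angle between the two ring planes moves from about 45° through 1° in the transition structure to about 50°. The torsion angle C8-C2-C6-C7 measures 179° at the transition state. Where C8 passes C5, the nearest approach is C4···O12 at 2.60 Å. At the transition state, where N9 meets C7, H9···O10 is down to 1.89 Å. C2-C6 passes from 1.47 Å in the form it leaves to 1.49 Å in the transition state and to 1.47 Å in the form it reaches. The angle C8-C2-C6 is 131° in the form it leaves, 137° in the transition state and 131° in the form it reaches. The potential was trained to match ωB97M-V/def2-TZVPD. The group joined through C4-C8 turns as well. Barriers count from the starting form, as gas-phase electronic energy. The whole passage runs over a 6.7 kcal/mol barrier. One initial conformer stands behind the barrier. End minus start is 0.1 kcal/mol, too little to call one the lower. Only this passage was computed, not the one that brings C8 past C7.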